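How high is the barrier of the step `CO[c:6]1[cH:2][cH:7]o[cH:3]1.Clc1cccc(C[CH:8]=[O:1])c1>>CO[C:6]1=[CH:2][C@H:7]2O[C@@H:3]1[C@H:8](Cc1cccc(Cl)c1)[O:1]2` at each level of theory, and how far does each level stand from the level at which the geometry was found?

The bonds change in a ring of six atoms at the saddle point: C3, C8, O1, C7, C2 and C6, in that sequence around it. The transition state is exo. In `CO[c:6]1[cH:2][cH:7]o[cH:3]1`, C3 and C7 are the two carbons bonded to the oxygen of a five-membered ring, and the methoxy group stands on C6. In `[O:1]=[CH:8]Cc1cccc(Cl)c1`, C8 is the carbonyl carbon, double-bonded to O1, and it carries a methylene group linked to a chlorinated benzene ring. Two bonds form: C3-C8 and C7-O1. As drawn, C8-O1 drops to a single bond, C3-C6 and C2-C7 each drop to a single bond, and C6-C2 rises to a double bond. In `CO[C:6]1=[CH:2][C@@H:7]2[O:1][C@@H:8](Cc3cccc(Cl)c3)[C@H:3]1O2`, C3 and C7 are bridged by the old ring oxygen and by the chain of C8 and O1. As drawn, from left to right, this step is a hetero-Diels-Alder reaction of a diene with a heterodienophile.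

The saddle point and the minima on both sides were optimised at B3LYP-D3(BJ)/def2-SVP, and every other level is a single point on those structures. What barrier does each level give, and what reaction energy? Unless the sentence names something else, read every energy as electronic energy at B3LYP-D3(BJ)/def2-SVP in the gas phase and every barrier as measured from the separated molecules.

The geometry's own level gives a barrier that comes to 16.4 kcal/mol in electronic energy above the separated molecules at B3LYP-D3(BJ)/def2-SVP in the gas phase. The single point with the same basis set gives a barrier that comes to 25.6 kcal/mol in electronic energy above the separated molecules at B3LYP/def2-SVP//B3LYP-D3(BJ)/def2-SVP in the gas phase. Another functional and another basis set come next, with a barrier that comes to 17.7 kcal/mol in electronic energy above the separated molecules at ωB97M-V/def2-TZVP//B3LYP-D3(BJ)/def2-SVP in the gas phase. The remaining single point gives a barrier that comes to 19.9 kcal/mol in electronic energy above the separated molecules at ωB97X-D/def2-TZVP//B3LYP-D3(BJ)/def2-SVP in the gas phase.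

Now the two sides of the step, in the same sequence of levels. The geometry's own level gives a -1.7 kcal/mol reaction energy in electronic energy between the separate, relaxed molecules of the two sides at B3LYP-D3(BJ)/def2-SVP in the gas phase. The next single point gives a 5.3 kcal/mol reaction energy in electronic energy between the separate, relaxed molecules of the two sides at B3LYP/def2-SVP//B3LYP-D3(BJ)/def2-SVP in the gas phase. After it comes a -6.2 kcal/mol reaction energy in electronic energy between the separate, relaxed molecules of the two sides at ωB97M-V/def2-TZVP//B3LYP-D3(BJ)/def2-SVP in the gas phase. The sequence closes with a -2.6 kcal/mol reaction energy in electronic energy between the separate, relaxed molecules of the two sides at ωB97X-D/def2-TZVP//B3LYP-D3(BJ)/def2-SVP in the gas phase.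

How far does each barrier stand from that of the geometry's own level? For the single point with the same basis set, going from B3LYP-D3(BJ)/def2-SVP to B3LYP/def2-SVP//B3LYP-D3(BJ)/def2-SVP, in electronic energy in the gas phase, raises the barrier, counted from the separated molecules, by 9.2 kcal/mol. For the next one, going from B3LYP-D3(BJ)/def2-SVP to ωB97M-V/def2-TZVP//B3LYP-D3(BJ)/def2-SVP, in electronic energy in the gas phase, raises the barrier, counted from the separated molecules, by 1.3 kcal/mol. And for the remaining one, going from B3LYP-D3(BJ)/def2-SVP to ωB97X-D/def2-TZVP//B3LYP-D3(BJ)/def2-SVP, in electronic energy in the gas phase, raises the barrier, counted from the separated molecules, by 3.5 kcal/mol.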